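Question: what happens when `C=CN=[N+]=[N-]` meets `CC1=CC1`, and which number is meant by the barrier of that step?

Read the drawn structures to begin with. In `C=C[N:4]=[N+:9]=[N-:3]` the chain of three nitrogen atoms runs N4, N9, N3; N4 carries a vinyl group, and N3 is the free end with the formal negative charge. In `C[C:8]1=[CH:6]C1` the ring of three carbon atoms holds the double bond C6-C8; C8 bears a methyl group and C6 a hydrogen. In the product `C=C[N:4]1[N:9]=[N:3][C@:8]2(C)C[C@H:6]12` the bonds N4-C6 and N3-C8 are new bonds, and C6-C8 and N4-N9 drop to single bonds. The carbon ring stays and shares C6-C8 with a new ring of five atoms.

The forecaster reasoned that turning the ring alkene into a saturated ring would release much stored energy. It reasoned that this release should bring the barrier down and should also make the step strongly exothermic. The forecaster thought that the lost conjugation between vinyl group and azide would cost little. It expected the methyl group on C8 to hinder the approach only slightly. The forecaster concluded that two new sigma bonds bought with two pi bonds should leave a large energy release.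

An energy needs its convention: barriers are counted from the separated molecules; unless something else is named they are given in electronic energy, in the gas phase, at ωB97M-V/def2-TZVP//B3LYP-D3(BJ)/def2-SVP. For the saddle point the calculation finds a 15.9 kcal/mol barrier in electronic energy above the separated molecules at ωB97M-V/def2-TZVP//B3LYP-D3(BJ)/def2-SVP in the gas phase. On this height, the blind forecast of 12.0 kcal/mol for the barrier in electronic energy above the separated molecules at ωB97M-V/def2-TZVP//B3LYP-D3(BJ)/def2-SVP in the gas phase was 3.9 kcal/mol too low. The blind forecast of -52.0 kcal/mol for the reaction energy in electronic energy between the separate, relaxed molecules of the two sides at ωB97M-V/def2-TZVP//B3LYP-D3(BJ)/def2-SVP in the gas phase was 5.6 kcal/mol too high.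

Now the same saddle point in the other kinds of energy. With the vibrational ground level included, going from electronic energy to electronic energy with zero-point energy at B3LYP-D3(BJ)/def2-SVP in the gas phase moves the barrier, counted from the separated molecules, by 0.9 kcal/mol, which counts as about the same. The enthalpy of activation is the difference in enthalpy between the saddle point and the starting molecules, that is, the electronic difference with zero-point and thermal terms added on both sides. For this step, going from electronic energy to enthalpy at B3LYP-D3(BJ)/def2-SVP in the gas phase moves the barrier, counted from the separated molecules, by 0.3 kcal/mol, which counts as about the same. The free energy comes next: going from electronic energy to free energy (harmonic, 1 atm) at B3LYP-D3(BJ)/def2-SVP in the gas phase raises the barrier, counted from the separated molecules, by 12.8 kcal/mol. That kind of energy puts the saddle point at a 28.7 kcal/mol barrier in free energy (harmonic, 1 atm) above the separated molecules at ωB97M-V/def2-TZVP//B3LYP-D3(BJ)/def2-SVP in the gas phase. Treating the low modes after Grimme yields a 29.3 kcal/mol barrier in free energy (low modes after Grimme, 1 atm) above the separated molecules at ωB97M-V/def2-TZVP//B3LYP-D3(BJ)/def2-SVP in the gas phase. Last comes the standard state, and with the harmonic treatment the answer is a 26.8 kcal/mol barrier in free energy (harmonic, 1 M) above the separated molecules at ωB97M-V/def2-TZVP//B3LYP-D3(BJ)/def2-SVP in the gas phase.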